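`C1CC1[N+:9](=[CH2:5])[O-:6].C[N:1]=[CH2:8]`

The bonds to be made are C5-C8 and O6-N1, and the drawing that fixes them is `C1CC1[N+:9](=[CH2:5])[O-:6].C[N:1]=[CH2:8]>>C[N:1]1[O:6][N:9](C2CC2)[CH2:5][CH2:8]1`. C5-N9 drops to a single bond. C8-N1 drops to a single bond as well. No bond in the drawing comes apart entirely, and the formal charges on N9 and O6 are gone in the product. The new ring has five members, with a cyclopropyl group on N9 and a methyl group on N1, while C5 and C8 each carry two hydrogens.

The step drawn here, read from left to right, is a 1,3-dipolar cycloaddition of a nitrone to an imine. This way round is computed here as a rival to the other one; whether partners of these two kinds take it in an experiment is not said here.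

Partner A is `[CH2:5]=[N+:9]([O-:6])C1CC1`, which bears C5, O6 and N9, and partner B is `[CH2:8]=[N:1]C`, which bears N1 and C8. O6 of partner A has to reach N1 of partner B, and C5 has to reach C8. Does the path arrive at the ring in one go, or does it pause at an intermediate on the way? The path has a single stage.

How long are the new bonds at the saddle point? This transition state is the endo one, and its reacting atoms form a ring of five atoms. The optimised structure has C5-C8 at 1.89 Å and O6-N1 at 2.23 Å at the transition state. The ring closes with C5-C8 measuring 1.55 Å at the product end of the path and O6-N1 measuring 1.46 Å.

Bond orders are Wiberg bond orders in the IAO basis and charges are IAO charges, at B3LYP-D3(BJ)/def2-SVP. Which of the two new bonds has come further? The bond order of C5-C8 at the transition state, 0.57, is larger than that of O6-N1, 0.32. Counted against the product, C5-C8 has covered 58% of the way to its product bond order at the transition state, and O6-N1 has covered 34% of the way to its product bond order. At the transition state, C5-C8 is further along than O6-N1.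

And the bonds that were already there, C5-N9, C8-N1 and N9-O6? The three of them stand at a bond order of 1.24 for C5-N9 at the transition state, a bond order of 1.45 for C8-N1 and a bond order of 1.29 for N9-O6.

Where between reactant and product does the saddle point lie? The two forming bonds have made 46% of their change in bond order on average, and the saddle point is central.

Which partner gives electrons to the other? Partner A has given up 0.09 e of charge at the transition state, and partner B has taken up 0.09 e of charge at the transition state. The orbitals of the separated molecules can be set beside this: the gap from the HOMO of partner B to the LUMO of partner A at B3LYP-D3(BJ)/def2-SVP, 6.1 eV, is larger than the gap from the HOMO of partner A to the LUMO of partner B at B3LYP-D3(BJ)/def2-SVP, 5.8 eV.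

With the geometry settled, how high is the climb? What follows is free energy (low modes after Grimme, 1 atm) at ωB97M-V/def2-TZVP on geometries from B3LYP-D3(BJ)/def2-SVP in the gas phase wherever nothing else is named, with each barrier counted from the separated molecules. The calculation gives a barrier of 41.6 kcal/mol in free energy (low modes after Grimme, 1 atm) above the separated molecules at ωB97M-V/def2-TZVP//B3LYP-D3(BJ)/def2-SVP in the gas phase.

What does it cost to bend each partner into shape? The electronic distortion energy of partner A at B3LYP-D3(BJ)/def2-SVP in the gas phase, 21.8 kcal/mol, is larger than that of partner B, 14.4 kcal/mol. The interaction between the bent partners enters as well: the 21.8 kcal/mol of electronic energy to distort partner A, the 14.4 kcal/mol of electronic energy to distort partner B and the electronic interaction energy of -14.9 kcal/mol between them add up to the barrier of 21.3 kcal/mol in electronic energy above the separated molecules at B3LYP-D3(BJ)/def2-SVP in the gas phase.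

Where does the step end, once the ring is closed and relaxed? The computed path ends with a 14.8 kcal/mol reaction energy in free energy (low modes after Grimme, 1 atm) between the separate, relaxed molecules of the two sides at ωB97M-V/def2-TZVP//B3LYP-D3(BJ)/def2-SVP in the gas phase.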